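I start with what the forecaster could see, and what it could not. It had the drawn structures, the list of bonds that change, the method and the question. It had no number from the calculation. I put myself in the same seat.

Here is the reaction: `Cl[C:8]#[N+:9][O-:4].C[C:5](C)=[CH2:7]>>C[C:5]1(C)[C:8](Cl)=[N:9][O:4][CH2:7]1`. To fix names, partner A is `[O-:4][N+:9]#[C:8]Cl`, which bears O4, C8 and N9, and partner B is `[CH2:7]=[C:5](C)C`, which bears C5 and C7. In partner A, C8 carries a chlorine and is tied to N9, and N9 carries O4 with its formal negative charge. In partner B, C5 carries two methyl groups and C7 is a plain methylene end. The product `C[C:5]1(C)[CH2:7][O:4][N:9]=[C:8]1Cl` is a ring of five atoms. I read off what must happen. C8-C5 forms. O4-C7 forms. The carbon-nitrogen bond C8-N9 drops to a double bond. The alkene bond C5-C7 drops to a single bond.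

Now the forecaster's line of thought. The forecaster pictured both new bonds being made in one act. It reasoned that such a ring closure should release a great deal of energy. From that it inferred that the saddle point should come early, and that both new bonds should still be long there. The forecaster thought that the chlorine on C8 and the two methyl groups on C5 would get in each other's way. It therefore expected C8-C5 to be the longer of the two contacts at the saddle point, with O4-C7 the shorter one. The forecaster argued that the chlorine would make partner A hungry for electrons and that the methyl groups would make partner B ready to give them. It expected this to help the reaction along. It also expected the contact between the substituents to cost something. The forecaster concluded that the barrier should be a moderate one when counted from the complex.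

I leave that there and go to the calculation. As for the course of it, the path runs in one stage.

Geometry comes next. I look at the carbon-carbon contact at the saddle point. The optimised structure has C8-C5 measuring 2.30 Å at the transition state. The forecast of 2.30 Å for C8-C5 is exactly the calculated value and counts as a hit. For scale, the same pair ends with C8-C5 measuring 1.52 Å at the product end of the path.

Then the oxygen end. The computed saddle point has O4-C7 measuring 2.39 Å at the transition state. On this distance, the forecast of 2.20 Å for O4-C7 is 0.19 Å shorter than the calculated value. The guess that C8-C5 would be the longer of the two contacts does not hold: O4-C7 is the longer one at the saddle point. In the finished ring I find O4-C7 measuring 1.44 Å at the product end of the path.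

How far have the bonds come? I need a convention: the bond orders are of Wiberg's kind, in the IAO basis and the charges are IAO charges, at B3LYP-D3(BJ)/def2-SVP. With that settled, C8-C5 stands at 25% of its change in bond order at the transition state. Next to it, O4-C7 stands at 22% of its change in bond order. I also note that the bond order of C8-C5 at the transition state, 0.24, and that of O4-C7, 0.20, are about the same. For the pair as a whole, the two forming bonds have made 23% of their change in bond order on average at the transition state. Where does that place the saddle point along the path? The blind forecast that the transition state would be early holds: the saddle point is early.

I also want the flow of charge between the two molecules. In the calculation, partner A has taken up 0.08 e of charge at the transition state.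

Now energies. One more convention is due: what follows is electronic energy with zero-point energy at ωB97M-V/def2-TZVP on geometries from B3LYP-D3(BJ)/def2-SVP in the gas phase wherever nothing else is named, with each barrier counted from the complex of the two partners. What does it cost to bend each partner into shape? The breakdown says that the 15.1 kcal/mol of electronic energy to distort partner A, the 4.7 kcal/mol of electronic energy to distort partner B and the electronic interaction energy of -13.4 kcal/mol between them add up to the barrier of 6.4 kcal/mol in electronic energy above the separated molecules at B3LYP-D3(BJ)/def2-SVP in the gas phase. The end of the path is next, with a reaction energy in electronic energy with zero-point energy between the minima at the two ends of the path at ωB97M-V/def2-TZVP//B3LYP-D3(BJ)/def2-SVP in the gas phase that comes to -52.5 kcal/mol.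

The height of the climb remains. The calculation gives a 15.5 kcal/mol barrier in electronic energy with zero-point energy above the complex of the two partners at ωB97M-V/def2-TZVP//B3LYP-D3(BJ)/def2-SVP in the gas phase. On that number, the blind forecast of 14.0 kcal/mol for the barrier in electronic energy with zero-point energy above the complex of the two partners at ωB97M-V/def2-TZVP//B3LYP-D3(BJ)/def2-SVP in the gas phase lies 1.5 kcal/mol under the calculated value and counts as a hit.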